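`[CH2:3]=[N+:8]=[N-:7].FC(F)[C:4]#[CH:2]>>FC(F)[C:4]1=[CH:2][N:7]=[N:8][CH2:3]1`

`Clc1ccc([CH:3]=[N+:8]=[N-:7])cc1.FC(F)[C:4]#[CH:2]>>FC(F)[C:4]1=[CH:2][N:7]=[N:8][C@H:3]1c1ccc(Cl)cc1`

Each of the two reactions drawn here, read from left to right, is a 1,3-dipolar cycloaddition of a diazo compound to an alkyne.

The single change between the two structures lies on C3 of the diazo compound: the hydrogen member has two hydrogens there, and the 4-chlorophenyl member has one hydrogen and a 4-chlorophenyl group. The diazo compound of the hydrogen member is diazomethane; that of the 4-chlorophenyl member is an aryl diazomethane with chlorine on the ring carbon opposite the attachment to C3. Each diazo compound is a neutral chain of C3, N8 and N7, in which N8 carries a formal positive charge, N7 a formal negative charge, and C3 and N8 are joined by a double bond. The partner is the same in both reactions, a terminal alkyne: C2 carries a hydrogen, C4 carries a difluoromethyl group, and C4-C2 is the triple bond.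

Two bonds form in each reaction: C3-C4 joins the carbon end of the diazo compound to the substituted alkyne carbon, and N7-C2 joins the terminal nitrogen to the alkyne carbon that bears hydrogen. No bond is drawn as breaking outright. C3-N8 drops to a single bond, and C4-C2 drops to a double bond. The changed group sits directly on C3, an atom that gains a bond.

Each product is a neutral five-membered ring of C3, C4, C2, N7 and N8, with double bonds between C4 and C2 and between N7 and N8. In the product of the hydrogen member C3 is a ring methylene; in that of the 4-chlorophenyl member C3 carries one hydrogen and the 4-chlorophenyl group and is a stereocentre, drawn as one enantiomer.

Two barriers that lie 1.0 kcal/mol or less apart count as too close to call; no structure is optimised anew for the other kind of energy: geometries and harmonic frequencies are those of B3LYP-D3(BJ)/def2-SVP; for either member a barrier is the height above the separated molecules; the level and the medium stay the same throughout: B3LYP-D3(BJ)/def2-SVP, in the gas phase; 298.15 K and 1 atm, ideal gas, are the conditions of the free energies; at the saddle point the two molecules move as one: of two molecules' translation and rotation only one molecule's is left, and the free energy counts that loss where the electronic energy does not.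

The barriers in electronic energy are 7.1 kcal/mol for the hydrogen member and 7.3 kcal/mol for the 4-chlorophenyl member; the gap, 0.2 kcal/mol, is too close to call.

In free energy the barrier is 19.6 kcal/mol for the hydrogen member and 20.8 kcal/mol for the 4-chlorophenyl member, a gap of 1.2 kcal/mol with the hydrogen member as the lower.

The change from electronic energy to free energy moves the hydrogen member's barrier by +12.5 kcal/mol and the 4-chlorophenyl member's by +13.5 kcal/mol; the gap between the two, counted as the 4-chlorophenyl member's barrier less the hydrogen member's, changes from +0.2 kcal/mol to +1.2 kcal/mol, by 1.0 kcal/mol.

With 327 pairs of 313 reactions of this class counted, by size, the median move is 12.8 kcal/mol for a barrier and 0.6 kcal/mol for a gap, and eight gaps of ten move by 1.1 kcal/mol or less; the order that is called in electronic energy, in 226 pairs, stands in free energy in 196, is turned round in none and is too close to call in 30; this pair is one of those counted.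

For a further pair of this class, the gap in electronic energy stands for the gap in free energy, give or take 1.1 kcal/mol in eight cases of ten; the barriers themselves move at least twice as far: 12.8 kcal/mol in the median against 0.6 kcal/mol; these numbers leave aside how near the harmonic treatment comes to the truth.

Worked on this pair: a move of 1.0 kcal/mol, within the allowance of 1.1 kcal/mol; the order of the two is too close to call in electronic energy and called in free energy, with the hydrogen member the lower.

How often such an estimate holds was counted on some computed cases of the class; for further cases it may hold less often.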